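What sits on the atoms that react can be read from the drawing: `CCC[C@@H:1]([CH:4]=[CH2:3])[O:9][C:7](C(Cl)(Cl)Cl)=[NH:6]>>CCC/[CH:1]=[CH:4]/[CH2:3][NH:6][C:7](C(Cl)(Cl)Cl)=[O:9]`. C1 carries a propyl chain and the oxygen O9, and it is joined to C4, which is double-bonded to the terminal carbon C3. C7 carries the trichloromethyl group, with O9 on one side and the nitrogen N6 on the other.

The step drawn here, read from left to right, is a [3,3]-sigmatropic rearrangement of an allylic imidate to an amide (the Overman type).

What has to change? N6-C3 is a new bond, and O9-C1 breaks. C7-O9 rises to a double bond, and N6-C7 drops to a single bond. C1-C4 rises to a double bond, and C4-C3 drops to a single bond. At the transition state the reacting atoms form a ring of six atoms, in the chair shape.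

What could one say of the energy from these structures alone? The forecaster reasoned that no charges would build up in the shift. It expected the barrier to reflect the loss of one set of pi bonds against the partial making of the other. The forecaster argued that the trichloromethyl group on C7 would weaken the carbon-oxygen bond at C1 and lower the barrier. The forecaster expected a downhill step. It reasoned that a carbon-oxygen double bond and a carbon-nitrogen single bond would replace a carbon-nitrogen double bond and a carbon-oxygen single bond. It reasoned that a terminal alkene would become an internal trans alkene.

A sceptic asks next what the word barrier is to mean. Unless the sentence names something else, read every energy as electronic energy at ωB97M-V/def2-TZVP on geometries from B3LYP-D3(BJ)/def2-SVP in the gas phase and every barrier as measured from the reactant at its lowest located minimum. How high, then, is the saddle point? The calculation finds a 33.8 kcal/mol barrier above the reactant at its lowest located minimum, in electronic energy at ωB97M-V/def2-TZVP//B3LYP-D3(BJ)/def2-SVP in the gas phase. The blind forecast of 28.0 kcal/mol for the barrier in electronic energy above the reactant at its lowest located minimum at ωB97M-V/def2-TZVP//B3LYP-D3(BJ)/def2-SVP in the gas phase turned out 5.8 kcal/mol too low.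

Does that one number settle the matter? Bare electronic energy treats the nuclei as standing still. Zero-point energy is the vibrational energy that a molecule keeps even at absolute zero. With that term included, the saddle point stands at a 32.7 kcal/mol barrier above the reactant at its lowest located minimum, in electronic energy with zero-point energy at ωB97M-V/def2-TZVP//B3LYP-D3(BJ)/def2-SVP in the gas phase. Enthalpy brings a 32.3 kcal/mol barrier above the reactant at its lowest located minimum, in enthalpy at ωB97M-V/def2-TZVP//B3LYP-D3(BJ)/def2-SVP in the gas phase. Free energy comes next, with a 33.9 kcal/mol barrier above the reactant at its lowest located minimum, in free energy (harmonic, 1 atm) at ωB97M-V/def2-TZVP//B3LYP-D3(BJ)/def2-SVP in the gas phase. What of the low modes? Their treatment after Grimme yields a 33.4 kcal/mol barrier above the reactant at its lowest located minimum, in free energy (low modes after Grimme, 1 atm) at ωB97M-V/def2-TZVP//B3LYP-D3(BJ)/def2-SVP in the gas phase. And the standard state? The other choice brings a 33.9 kcal/mol barrier above the reactant at its lowest located minimum, in free energy (harmonic, 1 M) at ωB97M-V/def2-TZVP//B3LYP-D3(BJ)/def2-SVP in the gas phase and a 33.4 kcal/mol barrier above the reactant at its lowest located minimum, in free energy (low modes after Grimme, 1 M) at ωB97M-V/def2-TZVP//B3LYP-D3(BJ)/def2-SVP in the gas phase.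

From which point is the climb counted? The minimum at the reactant end of the path is a starting point of its own, and from there the calculation has a 32.5 kcal/mol barrier above the minimum at the reactant end of the path, in electronic energy at ωB97M-V/def2-TZVP//B3LYP-D3(BJ)/def2-SVP in the gas phase.

Where does the step lead? The path ends with a -18.0 kcal/mol reaction energy between the minima at the two ends of the path, in electronic energy at ωB97M-V/def2-TZVP//B3LYP-D3(BJ)/def2-SVP in the gas phase. The geometry method returns a -21.4 kcal/mol reaction energy between the minima at the two ends of the path, in electronic energy at B3LYP-D3(BJ)/def2-SVP in the gas phase. The step as a whole has a -16.7 kcal/mol reaction energy between the reactant and the product, each at its lowest located minimum, in electronic energy at ωB97M-V/def2-TZVP//B3LYP-D3(BJ)/def2-SVP in the gas phase. The blind forecast of -18.0 kcal/mol for the reaction energy in electronic energy between the reactant and the product, each at its lowest located minimum at ωB97M-V/def2-TZVP//B3LYP-D3(BJ)/def2-SVP in the gas phase turned out 1.3 kcal/mol too low, which counts as a hit.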